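`CC[C:3]#[N+:7][CH-:1]/[C:8](C)=[N:6]/c1cccc(C#N)c1`

Study notes, starting from what the drawing gives. C3 carries an ethyl group and has a triple bond to N7. N7 has the formal plus charge and is bonded on to C1, a carbon with one hydrogen and the formal minus charge. C1 is attached to C8, which carries a methyl group and a double bond to N6. N6 carries a phenyl ring with a cyano group meta to the point of attachment. The reaction as drawn: `CC[C:3]#[N+:7][CH-:1]/[C:8](C)=[N:6]/c1cccc(C#N)c1>>CC[c:3]1[n:7][cH:1][c:8](C)[n:6]1-c1cccc(C#N)c1`. The step drawn here, read from left to right, is a ring closure of a C-imidoyl nitrile ylide to an imidazole. The reactant is an open chain that runs from C3 through N7, C1 and C8 to N6. The new bond joins the two ends of that chain: C3-N6 forms. C3-N7 drops to a double bond. C8-N6 drops to a single bond. C1-C8 rises to a double bond. What is new in the product is a five-membered ring holding two nitrogens and three carbons, neutral as drawn, with the formal charges gone. C3 now bears the ethyl group and sits between N7 and N6, and N6 bears C3, C8 and the phenyl ring. On geometries from B3LYP-D3(BJ)/def2-SVP throughout: electronic energies in the gas phase, with barriers from the reactant at its lowest located minimum. +0.4 kcal/mol: by so much this step's barrier moves from B3LYP-D3(BJ)/def2-SVP, 1.1 kcal/mol, to B3LYP-D3(BJ)/def2-TZVP, 1.5 kcal/mol. For that change the class's median is +0.3 kcal/mol over 77 steps computed alike; eight of ten lie between -0.1 kcal/mol and +0.8 kcal/mol; this step lies inside that span. At +0.3 kcal/mol the class's median move adds little, so the allowance matters most; what carries over to a next step computed alike is the barrier at B3LYP-D3(BJ)/def2-SVP plus the class's median, with an allowance of 0.5 kcal/mol, as an estimate of the barrier at B3LYP-D3(BJ)/def2-TZVP: for eight of ten or more of the counted steps the allowance was enough. With nothing added this step's barriers at B3LYP-D3(BJ)/def2-SVP and at B3LYP-D3(BJ)/def2-TZVP lie 0.4 kcal/mol apart; after the median is added the sum, 1.4 kcal/mol, stands 0.1 kcal/mol away, within the allowance. This step is not among the 77 steps counted.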